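Look first at what hangs on the reacting atoms. `CC[C:6]#[N+:7][O-:4]` carries an ethyl group on C6. C6 is joined to N7, and N7 carries O4, so the two reacting ends of this molecule are C6 and O4, with N7 between them. N7 bears a formal plus charge and O4 a formal minus charge. `C/[CH:3]=[CH:9]/[N+](=O)[O-]` has a double bond between C3 and C9. C3 bears a methyl group and one hydrogen, and C9 bears a nitro group and one hydrogen.

C6 and O4 can land on that double bond in two ways, and each way has its own name. On the nitro-bearing carbon at carbon path, drawn as `CC[C:6]#[N+:7][O-:4].C/[CH:3]=[CH:9]/[N+](=O)[O-]>>CC[C:6]1=[N:7][O:4][C@H:3](C)[C@H:9]1[N+](=O)[O-]`, C6-C9 forms and O4-C3 forms. On the nitro-bearing carbon at oxygen path, drawn as `CC[C:6]#[N+:7][O-:4].C/[CH:3]=[CH:9]/[N+](=O)[O-]>>CC[C:6]1=[N:7][O:4][C@@H:9]([N+](=O)[O-])[C@@H:3]1C`, C6-C3 forms and O4-C9 forms. In either product, C3-C9 drops to a single bond and C6-N7 goes from triple to double as drawn. Each product holds a ring of five atoms: C6, N7, O4, C3 and C9. The product of the nitro-bearing carbon at carbon path has the nitro group on the ring carbon joined to C6, and the methyl group on the ring carbon joined to O4. The other product has these two groups swapped.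

From the structures alone, the nitro group would be the place to start. The forecaster reasoned that this group would make the alkene strongly electron-poor, so that electron density should flow from the dipole into the alkene. The forecaster thought that O4 would act as the nucleophilic end of the dipole. It reasoned that the nitro group would pull density away from C3, and that negative charge would gather on C9. The forecaster argued that O4 on C3 with C6 on C9 would match these polarities, and that the rival pairing would suit neither partner. The forecaster expected that this electronic match would decide the outcome. The forecaster expected that the nitro-bearing carbon at carbon path would have the lower barrier, and it guessed a size for the gap.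

Energies come in here: energies are given in electronic energy at ωB97M-V/def2-TZVP//B3LYP-D3(BJ)/def2-SVP in the gas phase and a barrier is counted from the separated molecules, unless something else is named. On the ordering of the two barriers, the blind forecast that the nitro-bearing carbon at carbon path would have the lower barrier holds: the barrier in electronic energy above the separated molecules at ωB97M-V/def2-TZVP//B3LYP-D3(BJ)/def2-SVP in the gas phase on the nitro-bearing carbon at oxygen path, 12.9 kcal/mol, is higher than that on the nitro-bearing carbon at carbon path, 9.1 kcal/mol. The blind forecast of 2.5 kcal/mol for the gap by which the nitro-bearing carbon at carbon path would lie below the other, both barriers taken in electronic energy above the separated molecules at ωB97M-V/def2-TZVP//B3LYP-D3(BJ)/def2-SVP in the gas phase, came out 1.3 kcal/mol too small, which counts as a hit.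

With both barriers named, turn to the structures behind them. Throughout what comes, by bond order is meant the Wiberg bond order in the IAO basis, at B3LYP-D3(BJ)/def2-SVP. Take the nitro-bearing carbon at carbon path, where the reacting atoms form a ring of five atoms at the transition state. C6-C9 stands at 28% of its change in bond order at the transition state of the nitro-bearing carbon at carbon path, and O4-C3 stands at 31% of its change in bond order. For this pair, at the transition state of the nitro-bearing carbon at carbon path, O4-C3 and C6-C9 are about equally far along, and the optimised structure has a synchronicity of 0.95 at the transition state of the nitro-bearing carbon at carbon path.

On the nitro-bearing carbon at oxygen path, the reacting atoms again form a ring of five atoms at the transition state. C6-C3 stands at 36% of its change in bond order at the transition state of the nitro-bearing carbon at oxygen path, and O4-C9 stands at 21% of its change in bond order. Here C6-C3 is further along than O4-C9 at the transition state of the nitro-bearing carbon at oxygen path, and the computed structure has a synchronicity of 0.74 at the transition state of the nitro-bearing carbon at oxygen path.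

Now put the two paths next to each other. Between them, the nitro-bearing carbon at carbon path is favoured over the nitro-bearing carbon at oxygen path, of the paths computed, and the barrier in electronic energy above the separated molecules at ωB97M-V/def2-TZVP//B3LYP-D3(BJ)/def2-SVP in the gas phase of the nitro-bearing carbon at carbon path lies 3.8 kcal/mol below that of the nitro-bearing carbon at oxygen path.

What separates the two transition states? Start with overall progress: the mean share of their change in bond order that the two forming bonds have made at the transition state of the nitro-bearing carbon at oxygen path, 29%, and that at the transition state of the nitro-bearing carbon at carbon path, 29%, are about the same. Next comes the balance between the two new bonds: the synchronicity at the transition state of the nitro-bearing carbon at carbon path, 0.95, is larger than that at the transition state of the nitro-bearing carbon at oxygen path, 0.74. As for position along the path, the transition state is early in both paths. At the product end, the reaction energy in electronic energy between the separate, relaxed molecules of the two sides at ωB97M-V/def2-TZVP//B3LYP-D3(BJ)/def2-SVP in the gas phase on the nitro-bearing carbon at oxygen path, -48.1 kcal/mol, and that on the nitro-bearing carbon at carbon path, -47.7 kcal/mol, are about the same. A second set of barriers stands beside these: the barrier in electronic energy above the separated molecules at B3LYP-D3(BJ)/def2-SVP in the gas phase on the nitro-bearing carbon at carbon path, 4.8 kcal/mol, is lower than that on the nitro-bearing carbon at oxygen path, 7.9 kcal/mol.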